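At the reactant end of the path stand two molecules with no bond between them. The case under discussion is written `CC[C:7](C)=[N+:5]=[N-:2].N#CC[C:1]#[CH:9]>>CC[C@:7]1(C)[N:5]=[N:2][CH:9]=[C:1]1CC#N`. As drawn, from left to right, this step is a 1,3-dipolar cycloaddition of a diazo compound to an alkyne.

Consider the left side atom by atom. In the diazo compound, C7 carries a methyl group and an ethyl group and is double-bonded to N5, and N5 is double-bonded in turn to the terminal N2. N5 bears a formal positive charge, N2 a formal negative one. In the alkyne, C1 and C9 share the triple bond; C9 is the terminal carbon and carries one hydrogen, and C1 carries a methylene group, which in turn bears the cyano group. The cyano group appears unchanged on the right side of the reaction, as do the methyl and ethyl groups.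

On the right side, two bonds are new. C7-C1 forms between the substituted carbon of the diazo compound and the inner carbon of the alkyne, and N2-C9 forms between the terminal nitrogen and the terminal carbon. C7-N5 drops to a single bond, and C1-C9 drops to a double bond. The drawn product holds a five-membered ring of C7, N5, N2, C9 and C1, with a double bond between N5 and N2 and another between C9 and C1, and it carries no formal charges. C7 there bears four different groups: methyl, ethyl, N5 and C1.

What the drawing leaves open is the energy of this change and the place of the transition state on the path. The setting, unless another is named: electronic energy, B3LYP-D3(BJ)/def2-SVP, the gas phase, with a barrier measured from the complex of the two partners. Charges are IAO charges and bond orders are Wiberg bond orders in the IAO basis.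

The pairs of atoms to look at along the path are C7 and C1, and N2 and C9. Once 26% of the stretch of the path in which the bonds change lies behind, the electronic energy at B3LYP-D3(BJ)/def2-SVP in the gas phase has come to 14.6 kcal/mol above the complex of the two partners; C7-C1 measures 2.40 Å (bond order 0.20), N2-C9 measures 2.34 Å (0.20).

How high does the saddle point between the two ends of the path stand? The calculation gives a barrier of 15.1 kcal/mol above the complex of the two partners, in electronic energy at B3LYP-D3(BJ)/def2-SVP in the gas phase. Beside it stands a barrier of 16.4 kcal/mol above the complex of the two partners, in electronic energy at ωB97M-V/def2-TZVP//B3LYP-D3(BJ)/def2-SVP in the gas phase.

Where does the transition state lie? 32% of the stretch of the path in which the bonds change lies before the transition state. Judged by how far the bond changes have come at the transition state, 25% on average (under 40% early, over 60% late), the transition state is early; the per cent of the stretch says where it lies on the way, which is another measure. Along the path the bonds change in one stage.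

Beyond the saddle point the bonds to look at remain C7-C1 and N2-C9. Once 73% of the stretch of the path in which the bonds change lies behind, the electronic energy at B3LYP-D3(BJ)/def2-SVP in the gas phase has come to 13.2 kcal/mol below the complex of the two partners; C7-C1 measures 1.84 Å (bond order 0.80), N2-C9 measures 1.84 Å (0.77). From the point at 73% of that stretch the energy has 38.1 kcal/mol yet to fall to the minimum at the product end of the path. In the calculation, the step has a reaction energy of -51.3 kcal/mol between the minima at the two ends of the path, in electronic energy at B3LYP-D3(BJ)/def2-SVP in the gas phase.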